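Let's start with what's on the board. On the left stands `O=[C:5]=[CH:7]F`, where C5 is the central carbon, carrying the terminal oxygen and doubly bonded to C7. C7 bears the fluorine and a hydrogen. Beside it stands `[O:1]=[CH:3]C1CC1`, where C3 carries the cyclopropyl group, a hydrogen and the double bond to O1. So the fluorine sits on one reacting carbon and the cyclopropyl group on the other. Now the right-hand side, `O=[C:5]1[O:1][C@@H:3](C2CC2)[C@H:7]1F`. The product as drawn holds a four-membered ring with one oxygen in it. Reading across the arrow, C7-C3 forms and C5-O1 forms. C7-C5 drops to a single bond, and C3-O1 drops to a single bond. The fluorine stays on C7 and the cyclopropyl group stays on C3.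

Two questions go up on the board. How high is the barrier of this step? And how far does that number move when the structures stay put and we change the level of theory alone?

We need to fix our convention before we write any energy. What follows is electronic energy at ωB97M-V/def2-TZVP on geometries from B3LYP-D3(BJ)/def2-SVP in the gas phase wherever nothing else is named, with each barrier counted from the separated molecules. For the saddle point between these molecules, the calculation gives a barrier of 17.9 kcal/mol in electronic energy above the separated molecules at ωB97M-V/def2-TZVP//B3LYP-D3(BJ)/def2-SVP in the gas phase.

That goes at the top of the board, with a whole row right beside it. With the saddle point and the minima on both sides kept as optimised at B3LYP-D3(BJ)/def2-SVP, the barrier in electronic energy above the separated molecules in the gas phase comes to 12.7 kcal/mol at B3LYP-D3(BJ)/def2-SVP, 15.0 kcal/mol at M06-2X/6-31G(d), 17.4 kcal/mol at M06-2X/def2-TZVP, 11.8 kcal/mol at PBE0-D3(BJ)/def2-TZVP and 17.9 kcal/mol at ωB97M-V/def2-TZVP.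

Next we take three of these levels in turn and set each against the level that supplied the geometries, B3LYP-D3(BJ)/def2-SVP. For the first of them, in electronic energy in the gas phase, the change from B3LYP-D3(BJ)/def2-SVP to M06-2X/6-31G(d)//B3LYP-D3(BJ)/def2-SVP raises the barrier, counted from the separated molecules, by 2.4 kcal/mol. For the second, in electronic energy in the gas phase, the change from B3LYP-D3(BJ)/def2-SVP to M06-2X/def2-TZVP//B3LYP-D3(BJ)/def2-SVP raises the barrier, counted from the separated molecules, by 4.8 kcal/mol. And for the third, in electronic energy in the gas phase, the change from B3LYP-D3(BJ)/def2-SVP to PBE0-D3(BJ)/def2-TZVP//B3LYP-D3(BJ)/def2-SVP moves the barrier, counted from the separated molecules, by 0.8 kcal/mol, which counts as about the same.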